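In `F[C:7][F:6].FC(F)(F)[C:3]#[C:9]Cc1ccccc1>>FC(F)(F)[C:3]1=[C:9](Cc2ccccc2)[C@@:7]1(F)[F:6]` the bonds we have to make are C7-C3 and C7-C9. The drawing has none to break. The step drawn here, read from left to right, is an addition of a singlet carbene to an alkyne (a cyclopropene forms).

Let us read the two partners from left to right. On the left stands `F[C:7][F:6]`, a single carbon, C7, bearing two fluorine atoms, F6 among them, and nothing more. Beside it stands `FC(F)(F)[C:3]#[C:9]Cc1ccccc1`, where C3 and C9 are joined by a triple bond. C3 carries the trifluoromethyl group, and C9 carries a methylene that leads to a phenyl ring. So the two ends of the triple bond bear different groups, and C7 has to end up bonded to both of them.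

On the right stands `FC(F)(F)[C:3]1=[C:9](Cc2ccccc2)[C:7]1(F)[F:6]`. Its ring holds three carbon atoms. The trifluoromethyl group stays on C3, the benzyl group stays on C9, the two fluorine atoms stay on C7, and C3-C9 is drawn as a double bond. The phenyl ring is drawn alike on both sides of the arrow, as are the three fluorine atoms of the trifluoromethyl group. Every atom on the left reappears on the right. The atoms to watch are C7, C3 and C9.

Two conventions go on the board now. Barriers are counted from the complex of the two partners; unless something else is named they are given in electronic energy, in the gas phase, at B3LYP-D3(BJ)/def2-SVP. Bond orders are Wiberg bond orders in the IAO basis and charges are IAO charges.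

The path runs in two stages through a single transition state, with no minimum between them. We follow C7 and its distances to C3 and C9 along that path. At 26% of the stretch of the path in which the bonds change the electronic energy at B3LYP-D3(BJ)/def2-SVP in the gas phase is 5.1 kcal/mol above the complex of the two partners, with C7-C3 at 2.18 Å (bond order 0.24), C7-C9 at 2.68 Å (0.18).

Where does the transition state lie? The transition state lies at 33% of the stretch of the path in which the bonds change. How high does it stand? The saddle point carries a 5.5 kcal/mol barrier in electronic energy above the complex of the two partners at B3LYP-D3(BJ)/def2-SVP in the gas phase. Beside it stands a 10.1 kcal/mol barrier in electronic energy above the complex of the two partners at ωB97M-V/def2-TZVP//B3LYP-D3(BJ)/def2-SVP in the gas phase. How far have the two forming bonds come at that point? The two forming bonds have made 29% of their change in bond order at the transition state, on average: by that measure (under 40% early, over 60% late) it is early; where it lies on the way, in per cent of the stretch, is another measure.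

We turn again to C7-C3 and C7-C9. At 74% of the stretch of the path in which the bonds change the electronic energy at B3LYP-D3(BJ)/def2-SVP in the gas phase is 8.0 kcal/mol below the complex of the two partners, with C7-C3 at 1.44 Å (bond order 1.03), C7-C9 at 2.13 Å (0.64). The point at 74% of that stretch is not the path's end: its energy stands 44.4 kcal/mol above the minimum at the product end of the path. We write down a -52.4 kcal/mol reaction energy in electronic energy between the minima at the two ends of the path at B3LYP-D3(BJ)/def2-SVP in the gas phase.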